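`C[CH:3]=[C:2](O)[OH:1].O=[C:7]=[O:9]`

Six atoms make up the ring in which the bonds of this reaction change: starting at C3, the ring runs through C2, O1, H1, O9 and C7 and back to C3. The reaction as drawn is `C[CH:3]=[C:2](O)[OH:1].O=[C:7]=[O:9]>>C[CH:3]([C:7](=O)[OH:9])[C:2](O)=[O:1]`. On the left, C3 carries a methyl group and is joined by a double bond to C2, and C2 bears two hydroxyl groups, one of which is the O1-H1 group. The partner is carbon dioxide, whose central carbon C7 has two double bonds to oxygen, one of them to O9. On the right, C3 is a saturated carbon joined to both C2 and C7, and each of these two carbons belongs to a carboxylic acid group.

Reading across the arrow, two bonds form and one breaks. C3-C7 is a new bond, O9-H1 is a new bond, and O1-H1 is lost, so that H1 ends up on the oxygen that came with the partner. The drawing also changes three further bonds: C3-C2 drops to a single bond, C2-O1 rises to a double bond, and C7-O9 drops to a single bond. The structures fix all of this. They leave open where the barrier stands on the path, how high it is, and in what sequence the bonds move, and this discussion stays with the one step drawn.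

Unless something else is named, an energy here is an electronic energy at B3LYP-D3(BJ)/def2-SVP in the gas phase, and a barrier is counted from the complex of the two partners. By bond order is meant the Wiberg bond order in the IAO basis.

The bonds to look at in the ring are C3-C7, O9-H1 and O1-H1: 50% into the stretch of the path in which the bonds change, the electronic energy at B3LYP-D3(BJ)/def2-SVP in the gas phase stands at 12.2 kcal/mol above the complex of the two partners; C3-C7 is 2.02 Å long (bond order 0.38), O9-H1 is 1.61 Å long (0.16), O1-H1 is 1.01 Å long (0.69).

Where does the transition state lie? The transition state comes at 55% of the stretch of the path in which the bonds change. The climb to it comes out as a 12.4 kcal/mol barrier in electronic energy above the complex of the two partners at B3LYP-D3(BJ)/def2-SVP in the gas phase. Beside that figure stands a 16.9 kcal/mol barrier in electronic energy above the complex of the two partners at ωB97M-V/def2-TZVP//B3LYP-D3(BJ)/def2-SVP in the gas phase.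

Which of the bonds has come further at that saddle point? At the transition state, C3-C7 is further along than O9-H1, and O1-H1 and O9-H1 are about equally far along at the transition state. And how far has the ring as a whole come by then? The three forming and breaking bonds have made 31% of their change in bond order at the transition state, on average: by that measure (under 40% early, over 60% late) it is early; where it lies on the way, in per cent of the stretch, is another measure.

Next, the atom to look at is H1, with its bonds O9-H1 and O1-H1, and C3-C7 beside them: 73% into the stretch of the path in which the bonds change, the electronic energy at B3LYP-D3(BJ)/def2-SVP in the gas phase stands at 9.8 kcal/mol above the complex of the two partners; C3-C7 is 1.79 Å long (bond order 0.64), O9-H1 is 1.37 Å long (0.34), O1-H1 is 1.13 Å long (0.51). The point at 73% of that stretch is not the path's end: its energy stands 23.7 kcal/mol above the minimum at the product end of the path. The calculation gives a reaction energy of -13.9 kcal/mol in electronic energy between the minima at the two ends of the path at B3LYP-D3(BJ)/def2-SVP in the gas phase.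

Do the bonds of the ring change together or one after the other? Along the path O9-H1 lags behind C3-C7, and along the path O1-H1 lags behind C3-C7. Along the path O9-H1 and O1-H1 change together. In figures, C3-C7 reaches half of its change at 58% of the stretch of the path in which the bonds change, and O9-H1 reaches half of its change at 76% of that stretch. The path runs in one stage.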